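The groups next to the metal are read from this step: `[Rh+2:1]<-1<-2<-3<-4(<-[n:4]5ccccc5-c5[cH:6]c(-c6cccc(c6)O)nc(-c6c(O)cccc6)c5)([O:3]C(C)=[O:5])<-[cH-]5[cH]1[cH]2[cH]4[cH]53>>[Rh+2:1]<-1<-2<-3<-45(<-[n:4]6c(cccc6)-c6cc(nc(-c7cc(O)ccc7)[c:6]56)-c5c(cccc5)O)(<-[O:3]=C(C)[OH:5])<-[cH]5[cH]4[cH]1[cH-]2[cH]35`

In the starting complex Rh1 carries cyclopentadienyl and acetate, and the pyridine nitrogen N4 holds the substrate on the same metal. The acetate sits on Rh1 through O3, and its other oxygen, O5, hangs free and carries nothing at the start. The drawing leaves it out, but at the start C6 is in contact with Rh1. This carbon belongs to a central pyridine ring, where it lies between the carbon carrying the pyridine ring of N4 and the carbon carrying a meta-hydroxyphenyl group. The nitrogen of that central ring stands apart from the metal, and an ortho-hydroxyphenyl group sits on its far side. What happens here is a carbon-hydrogen cleavage at rhodium in which a bound carboxylate takes the hydrogen. By the drawing, Rh1-C6 and H6-O5 form, and C6-H6 breaks. The new metal-carbon link completes a five-membered ring through N4, and the acetate becomes acetic acid, which stays on Rh1 through O3. The source of both geometries and energies is a neural network potential, OrbMol v2. Opening the carboxylate chelate comes before this step and is not in the barrier. The complex is a singly charged cation, computed without a counterion.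

The forecaster saw a note on the starting form, the drawing and the kind of step, and no number. It reasoned that a cationic half-sandwich with a bare ring was fairly electrophilic and less crowded than a permethylated analogue. With N4 anchored and C6 already touching Rh1, it took the start as pre-organised, with the C6-H6 bond presumably weakened, and it thought O5 had only to swing in and take H6, for a modest barrier. It judged that the electron-poor pyridine ring made H6 acidic, favoured a deprotonation-like saddle point and strengthened the new Rh1-C6 bond. Against this it weighed the hydroxyphenyl group beside C6, which crowded the new ring, and the loss of any hydrogen bond from a phenol group to acetate. For the end it pictured acetic acid held through O3, with a strong metal-aryl bond roughly balancing the lost carboxylate-metal bond, and it settled on a slightly exothermic step. At the saddle point it placed Rh1-C6 nearly formed and C6-H6 substantially stretched, with H6 about midway toward O5.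

The energies come first in this answer, and the geometry follows them. OrbMol v2 aims to copy ωB97M-V/def2-TZVPD, and a small network trained at that level on like steps corrected its electronic energies. Zero-point energy is not part of the electronic energies, while a hydrogen moves in this step. Numbers mean gas-phase electronic energy, measured from the first minimum. The computation gives a barrier that comes to 4.2 kcal/mol. A single initial conformer underlies the barrier. The guess of 9.0 kcal/mol for the barrier was 4.8 kcal/mol too high. The second minimum sits 10.1 kcal/mol below the first. On end minus start the forecaster named -3.0 kcal/mol, which is 7.1 kcal/mol too high.

Turning to the geometry, the metal-carbon contact is the place to begin. Rh1-C6 moves from 2.37 Å through 2.15 Å at the saddle to 2.04 Å. The guess for Rh1-C6 at the saddle, 2.17 Å, was 0.02 Å too long. The moving hydrogen is read next, from each of its partners. C6-H6 is 1.09 Å at the start and 1.31 Å in the transition structure. The forecast of 1.34 Å for C6-H6 in the transition state proved 0.03 Å too long. At the transition state H6-O5 is 1.33 Å, at the end 0.98 Å. The angle C6-H6-O5 is 171° at the saddle point. The remaining values describe the surroundings of the metal. Rh1-O3 stands at 2.08 Å at the saddle point, against 2.03 Å at the start and 2.15 Å at the end. At the saddle point the angle N4-Rh1-C6 is 77°, at the end 79°, and the angle O3-Rh1-C6 is 99° at the transition state. Only this one step of the cycle was calculated.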